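What could the forecaster see, and what not? It saw the two reactants, `C[C:1](=O)[OH:7]` and `N[C:4](N)=[CH2:3]`, and the one product, `C[C:1](=O)[C:4](N)(N)[CH2:3][OH:7]`. It was told which bonds change. It saw no length, no bond order and no energy from the calculation.

The drawn structures say this much to anyone. C1 carries a methyl group, a doubly bonded oxygen and the hydroxyl oxygen O7. C4 carries two amino groups and is doubly bonded to the methylene carbon C3. Between reactants and product, C1-C4 forms, O7-C3 forms and C1-O7 breaks, while C4-C3 drops to a single bond. The four reacting atoms make a ring of four at the saddle point.

What would have to be known to name a barrier? The forecaster reasoned that the two amino groups push electron density toward C3, and that C4 would rather accept a nucleophile. It thought that the step asks for the reverse pairing, with the carbonyl carbon going to C4 and the oxygen to C3. It also expected the conjugation of the amino groups with the double bond to be given up in the product. On those grounds the forecaster expected a high barrier for a four-membered arrangement.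

And the look of the transition state? The forecaster argued that charge stabilisation could not stage the bond changes, so the changes should run evenly. It judged the two sides to be close in energy and therefore expected a central transition state. It expected the new carbon-carbon contact to be stretched beyond a product bond, and it expected the breaking carbon-oxygen bond to be lengthened but not severed.

Now the geometry. The calculation gives lengths of 1.91 Å for C1-C4 and 1.96 Å for O7-C3 and 1.65 Å for C1-O7 at the transition state. How much bonding do these distances carry? To read that, a definition is needed: bond orders are Wiberg bond orders in the IAO basis and charges are IAO charges, at B3LYP-D3(BJ)/def2-SVP on the data set's geometries. The calculation then gives a bond order of 0.48 for C1-C4 at the transition state, a bond order of 0.39 for O7-C3 and a bond order of 0.61 for C1-O7. The former double bond shows a bond order of 1.23 for C4-C3. On how far each has come: C1-C4 has made 53% of its change in bond order, and O7-C3 has made 40% of its change in bond order. For the breaking bond, C1-O7 has made 43% of its change in bond order. Over all of them, on average the three forming and breaking bonds stand at 46% of their change in bond order, and the calculation gives a synchronicity of 0.91 at the transition state.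

How high is the saddle point? A convention comes in here: what follows is electronic energy at B3LYP-D3/TZVP in the gas phase wherever nothing else is named, with each barrier counted from the separate reactants, each as the data set optimised it on its own. Bond orders and charges are ours, at B3LYP-D3(BJ)/def2-SVP on the geometries of the RGD1 data set; the energies are that set's own, at B3LYP-D3/TZVP; the set assigned the saddle point to this reaction with a trained classifier, and it reports no path followed from it at a DFT level. The calculation gives a barrier of 61.9 kcal/mol in electronic energy at B3LYP-D3/TZVP in the gas phase (above the separate reactants, each as the data set optimised it on its own). What separates the two sides? The calculation gives a reaction energy of 0.1 kcal/mol in electronic energy at B3LYP-D3/TZVP in the gas phase (between the molecules of the two sides, each as the data set optimised it on its own). For the way back it gives a 61.8 kcal/mol reverse barrier in electronic energy at B3LYP-D3/TZVP in the gas phase (above the product as the data set optimised it on its own).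

The verdicts, item by item. On the barrier: the blind forecast of 48.0 kcal/mol for the barrier in electronic energy at B3LYP-D3/TZVP in the gas phase (above the separate reactants, each as the data set optimised it on its own) came out 13.9 kcal/mol too low. On the new carbon-carbon bond: the blind forecast of 2.15 Å for C1-C4 at the transition state came out 0.24 Å too long. On the breaking carbon-oxygen bond: the forecast of 1.95 Å for C1-O7 came out 0.30 Å too long. On the position of the saddle point: the blind forecast that the transition state would be central holds: the transition state is central. A second calculation, at the more reliable ωB97M-V/def2-TZVP//B3LYP-D3(BJ)/def2-SVP and with each molecule at its lowest located minimum, gives this step a forward barrier of 70.1 kcal/mol.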